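`C[Si](C)(C)C[C@@:5]1(C)[CH:3]=[CH:8][C:2]1=O`

C5 carries a methyl group and a trimethylsilylmethyl group, and the ring carbonyl sits right beside it on C2: `C[Si](C)(C)C[C@@:5]1(C)[CH:3]=[CH:8][C:2]1=O>>C[Si](C)(C)C/[C:5](C)=[CH:3]/[CH:8]=[C:2]=O`. The silicon stands one methylene away from C5, so it is not on a reacting atom itself. C3 and C8 each carry one hydrogen. The ring of the reactant has four atoms: C2, C8, C3 and C5.

As drawn, from left to right, this step is an electrocyclic ring opening of a cyclobutenone to a vinylketene.

Reading the two sides bond by bond: C2-C5 breaks, C8-C3 drops to a single bond, C3-C5 rises to a double bond, and C2-C8 rises to a double bond. That leaves C2 with two double bonds, one to C8 and one to oxygen. C5 is a stereocentre as drawn on the left; on the right it is a doubly bonded carbon still holding the methyl and trimethylsilylmethyl groups.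

The saddle point and the minima on both sides were optimised at B3LYP-D3(BJ)/def2-SVP in gas phase. Two other levels come in as single points on those optimised structures. So my questions for later: how high is the saddle point for breaking C2-C5 at the optimisation level, what do the two single-point levels give, and how far apart do the numbers lie?

From here on, unless the sentence names something else, read every energy as electronic energy at B3LYP-D3(BJ)/def2-SVP in the gas phase and every barrier as measured from the reactant at its lowest located minimum. For the saddle point, the optimisation gives a barrier of 24.9 kcal/mol at B3LYP-D3(BJ)/def2-SVP in the gas phase, in electronic energy, above the reactant at its lowest located minimum. The first single point comes to a barrier of 24.8 kcal/mol at B3LYP-D3(BJ)/6-31G(d)//B3LYP-D3(BJ)/def2-SVP in the gas phase, in electronic energy, above the reactant at its lowest located minimum. The second single point comes to a barrier of 27.6 kcal/mol at M06-2X/def2-TZVP//B3LYP-D3(BJ)/def2-SVP in the gas phase, in electronic energy, above the reactant at its lowest located minimum.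

Now the product against the reactant, in the same order of levels. The optimised minima have a reaction energy of -6.0 kcal/mol at B3LYP-D3(BJ)/def2-SVP in the gas phase, in electronic energy, between the reactant and the product, each at its lowest located minimum. The first single point puts the step at a reaction energy of -4.7 kcal/mol at B3LYP-D3(BJ)/6-31G(d)//B3LYP-D3(BJ)/def2-SVP in the gas phase, in electronic energy, between the reactant and the product, each at its lowest located minimum. With the second single point, the step stands at a reaction energy of -6.3 kcal/mol at M06-2X/def2-TZVP//B3LYP-D3(BJ)/def2-SVP in the gas phase, in electronic energy, between the reactant and the product, each at its lowest located minimum.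

Then the shifts in the barrier against the optimisation level, again in that order. Going from B3LYP-D3(BJ)/def2-SVP to B3LYP-D3(BJ)/6-31G(d)//B3LYP-D3(BJ)/def2-SVP, in electronic energy in the gas phase, moves the barrier, counted from the reactant at its lowest located minimum, by 0.1 kcal/mol: the two values count as about the same. For the second single point, going from B3LYP-D3(BJ)/def2-SVP to M06-2X/def2-TZVP//B3LYP-D3(BJ)/def2-SVP, in electronic energy in the gas phase, raises the barrier, counted from the reactant at its lowest located minimum, by 2.7 kcal/mol.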